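`FC(F)(F)c1cccc(CC[S@H+:1][SiH2-:9])c1`

Sulfur S1 and silicon Si9 are the reacting atoms, and the groups on each can be read straight off the drawing: `FC(F)(F)c1cccc(CC[S@H+:1][SiH2-:9])c1>>FC(F)(F)c1cccc(CC[S:1][SiH3:9])c1`. As drawn, from left to right, this step is a shift of a hydrogen from sulfur to silicon in the Lewis adduct of a silylene with a single thiol molecule, the second half of the insertion into the S-H bond, computed in the gas phase.

The left-hand structure is a single molecule, `FC(F)(F)c1cccc(CC[SH+:1][SiH2-:9])c1`, in which S1 and Si9 are bonded directly to each other. S1 carries a formal positive charge and Si9 a formal negative charge. These two charges are equal and opposite, so the molecule as a whole is neutral. S1 bears three groups: H1, Si9 and a chain of two methylene units. That chain ends on a benzene ring, and the ring carries a trifluoromethyl group meta to the chain. Si9 bears S1 and two hydrogens, which gives it three neighbours in all. H1 and Si9 are both attached to S1, so H1 starts out one atom away from the silicon. The drawing shows two bond changes, both at H1: S1-H1 breaks and Si9-H1 forms. What is new in the product, `FC(F)(F)c1cccc(CC[S:1][SiH3:9])c1`, is the Si9-H1 bond. Si9 now bears three hydrogens beside S1, S1 bears no hydrogen, and neither atom carries a formal charge.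

In this class one molecule passes through the saddle point; level, geometries and harmonic frequencies: B3LYP-D3(BJ)/def2-SVP; an ideal gas, 298.15 K, 1 atm; barriers count from the reactant at its lowest located minimum. To reach a free energy of activation the electronic barrier is corrected for zero-point energy, for thermal enthalpy and, through minus the temperature times its change, for entropy. This step's barrier is 17.0 kcal/mol in electronic energy and 14.4 kcal/mol in free energy: a correction of -2.6 kcal/mol. By itself the entropy term is -0.1 kcal/mol: on one molecule's way to the saddle point, translation and nearly all rotation stay as they were. Four in five of 141 counted steps of the class show a correction from -2.8 kcal/mol to -1.7 kcal/mol, median -2.2 kcal/mol; this step's correction lies inside that range. The electronic barrier of a further step, lowered by 2.2 kcal/mol, estimates the barrier in free energy; the margin, 0.6 kcal/mol, was enough for at least four in five counted steps. Here: 14.8 kcal/mol with the median correction, 14.4 kcal/mol by the calculation: 0.4 kcal/mol apart, inside the margin.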